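Picture what the forecaster had in front of it: the drawn structures, the list of bonds that change, and the question. It had no energy, no length and no bond order from any calculation. You can put yourself in the same seat. The reactant is `C[C:6](=O)[C@@:3]1(C)[C:2](C)(C)[C@H:9]1C`, a ring of three carbons, C3, C2 and C9. C3 carries a methyl group and the acetyl carbon C6, C2 carries two methyl groups, and C9 carries one methyl group and a hydrogen. The product is `C[C:6](=O)[C:2](C)(C)/[C:3](C)=[CH:9]\C`, an open chain. What has to happen on the way? C2-C6 forms, C3-C6 breaks, C2-C9 breaks, and C3-C9 rises to a double bond. The acetyl group moves from one ring carbon to its neighbour, and the ring opens in the same step.

How did the forecast go from there? The forecaster pictured the acetyl group bridging C3 and C2 about evenly, so it expected the new C2-C6 bond to be still long at the saddle point. It reasoned that C2-C9 would by then be stretched beyond an ordinary single bond. Making and breaking were thought to be about equally advanced, so the forecaster concluded that the transition state would be central. For the height, the forecaster argued that opening the small ring would help. It thought that the methyl groups would support whatever character builds up on C2, and that the acetyl group should migrate readily. It also reasoned that breaking two single bonds in a neutral molecule with no catalyst would keep the cost up, and it guessed the barrier from that balance.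

Now to the calculation, geometry before energy. Where does the migrating carbon stand at the saddle point? The optimised structure has a C2-C6 distance of 1.56 Å at the transition state, and the product minimum has a C2-C6 distance of 1.55 Å at the product end of the path. On this length, the blind forecast of 2.20 Å for C2-C6 at the transition state came out 0.64 Å too long. The old anchor of the acetyl group comes next, with a C3-C6 distance of 1.52 Å at the reactant end of the path and then a C3-C6 distance of 1.66 Å at the transition state. And the ring bond that opens? It starts from a C2-C9 distance of 1.52 Å at the reactant end of the path and arrives at a C2-C9 distance of 2.20 Å at the transition state. The forecast of 2.05 Å for C2-C9 came out 0.15 Å too short, which counts as a hit.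

How far has each bond come? A word on definitions: the charges are IAO charges and the bond orders are of Wiberg's kind, in the IAO basis, at B3LYP-D3(BJ)/def2-SVP. By that count, C2-C6 has made 90% of its change in bond order at the transition state, and C3-C6 has made 27% of its change in bond order. For the ring bond, C2-C9 has made 61% of its change in bond order. Making is thus ahead of breaking, against the forecaster's guess that the two would be about equally advanced. Over all of them, the three forming and breaking bonds have made 59% of their change in bond order on average. As to where the saddle point lies between the two ends, the blind forecast that the transition state would be central holds: the transition state is central.

The energy is left. Keep the convention in mind: what follows is electronic energy at M06-2X/def2-TZVP on geometries from B3LYP-D3(BJ)/def2-SVP in the gas phase wherever nothing else is named, with each barrier counted from the minimum at the reactant end of the path. The two ends of the path are separated by a reaction energy of -0.6 kcal/mol in electronic energy between the minima at the two ends of the path at M06-2X/def2-TZVP//B3LYP-D3(BJ)/def2-SVP in the gas phase. How high is the climb between them? For this step the computed path shows a barrier in electronic energy above the minimum at the reactant end of the path at M06-2X/def2-TZVP//B3LYP-D3(BJ)/def2-SVP in the gas phase that comes to 76.7 kcal/mol. Set against that number, the blind forecast of 44.0 kcal/mol for the barrier in electronic energy above the minimum at the reactant end of the path at M06-2X/def2-TZVP//B3LYP-D3(BJ)/def2-SVP in the gas phase came out 32.7 kcal/mol too low.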